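What does "the barrier" of the step `C[CH:6]=[N+:7]=[N-:9].COC[C:4]1=[CH:1]CCC1>>COC[C@@:4]12CCC[C@@H:1]1[N:9]=[N:7][C@@H:6]2C` amount to, and from where is it counted?

In the left-hand molecule C6 carries a methyl group and one hydrogen and is joined to N7, which bears the formal positive charge, while the terminal N9 bears the formal negative charge. In the ring molecule C4 carries a methoxymethyl group and C1 carries one hydrogen, and these two carbons share the double bond of a five-membered carbon ring. As drawn, from left to right, this step is a 1,3-dipolar cycloaddition of a diazo compound to an alkene. C6-C4 and N9-C1 form in the same step, while C4-C1 drops to a single bond and C6-N7 drops to a single bond. The product holds a new five-membered ring made of C4, C1, N9, N7 and C6. At the transition state the reacting atoms form a ring of five atoms.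

How high does that saddle point lie, and above what? What happens to the number when the zero or the level is changed?

Here the level is ωB97M-V/def2-TZVP//B3LYP-D3(BJ)/def2-SVP in the gas phase, energies are told in electronic energy and a barrier is measured from the separated molecules, save where something else is named. The step faces a 14.6 kcal/mol barrier in electronic energy above the separated molecules at ωB97M-V/def2-TZVP//B3LYP-D3(BJ)/def2-SVP in the gas phase.

Now the starting point of the count. Two partners can also be counted from the complex they form, and that minimum is a starting point of its own. From there the calculation finds an 18.6 kcal/mol barrier in electronic energy above the complex of the two partners at ωB97M-V/def2-TZVP//B3LYP-D3(BJ)/def2-SVP in the gas phase. How far apart do the two zeros lie? Counted from the complex of the two partners the barrier in electronic energy at B3LYP-D3(BJ)/def2-SVP in the gas phase is 5.4 kcal/mol higher than counted from the separated molecules. The depth of the complex is no sharp number here: in a double-zeta basis close partners borrow each other's basis functions, and that lowers both the complex and the transition state by a few kcal/mol against the separated molecules.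

Now the level of theory. Which barrier does each level give on the same structures? Keeping the structures of the saddle point and of the minima on both sides as B3LYP-D3(BJ)/def2-SVP gave them, the barrier in electronic energy above the separated molecules in the gas phase is 10.7 kcal/mol at B3LYP-D3(BJ)/def2-SVP, 16.2 kcal/mol at M06-2X/def2-TZVP, 14.0 kcal/mol at ωB97X-D/6-311+G(d,p), 13.6 kcal/mol at ωB97X-D/def2-SVP and 14.6 kcal/mol at ωB97M-V/def2-TZVP. Set against the level that produced the geometries, going from B3LYP-D3(BJ)/def2-SVP to M06-2X/def2-TZVP//B3LYP-D3(BJ)/def2-SVP, in electronic energy in the gas phase, raises the barrier, counted from the separated molecules, by 5.5 kcal/mol. In the same comparison, going from B3LYP-D3(BJ)/def2-SVP to ωB97X-D/6-311+G(d,p)//B3LYP-D3(BJ)/def2-SVP, in electronic energy in the gas phase, raises the barrier, counted from the separated molecules, by 3.3 kcal/mol. Finally, going from B3LYP-D3(BJ)/def2-SVP to ωB97X-D/def2-SVP//B3LYP-D3(BJ)/def2-SVP, in electronic energy in the gas phase, raises the barrier, counted from the separated molecules, by 2.9 kcal/mol.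

Where does the step lead? The path ends with a reaction energy that comes to -29.6 kcal/mol in electronic energy between the minima at the two ends of the path at B3LYP-D3(BJ)/def2-SVP in the gas phase. The step also has a reaction energy that comes to -36.8 kcal/mol in electronic energy between the minima at the two ends of the path at ωB97M-V/def2-TZVP//B3LYP-D3(BJ)/def2-SVP in the gas phase.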